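The bonds to be made and broken are named by the atom labels of the reaction `[BH3-:5][NH3+:3].c1coc([CH:6]=[O:7])n1>>[BH2:5][NH2:3].c1coc([CH2:6][OH:7])n1`. The step drawn here, read from left to right, is a transfer of two hydrogens from an amine borane to a carbonyl group. Two bonds break, H3-N3 and B5-H5, and two bonds form, H3-O7 and H5-C6. C6-O7 drops to a single bond in the same step. The amine borane `[BH3-:5][NH3+:3]` is the parent compound, ammonia borane, with one boron atom, one nitrogen atom and six hydrogens. B5 is joined to N3 and bears three hydrogens, H5 among them, while N3 bears three hydrogens, H3 among them. As drawn, B5 carries a formal negative charge and N3 a formal positive charge. The two hydrogens to be transferred therefore sit on neighbouring atoms, one on each. The carbonyl compound `[O:7]=[CH:6]c1ncco1` is an aldehyde on an oxazole ring. That ring has five members: three carbons, one oxygen and one nitrogen. C6 is attached to the ring carbon that lies between the ring oxygen and the ring nitrogen. C6 also bears one hydrogen and is double-bonded to O7, which carries no hydrogen as drawn. The ring atoms have no labels, and the list of changing bonds holds none of the ring bonds. H3 passes from N3 to O7, and H5 passes from B5 to C6. The new alcohol `[OH:7][CH2:6]c1ncco1` has a hydroxymethyl group on the intact ring: C6 now bears two hydrogens, and O7 bears the former H3. In `[BH2:5][NH2:3]`, B5 and N3 each bear two hydrogens, and the formal charges are gone. Gas phase, electronic energies, barriers from the complex of the two partners; the geometries come from B3LYP-D3(BJ)/def2-SVP. The barriers here count from the complex to which the two molecules first bind: at B3LYP-D3(BJ)/def2-SVP it lies 13.2 kcal/mol below them, and from them the barrier would read -1.1 kcal/mol, a negative number. Keep basis-set superposition in mind: with a double-zeta basis, partners that sit close use each other's basis functions, so the complex and the saddle point both come out a few kcal/mol too low relative to the separated molecules. This step's barrier reads 12.1 kcal/mol at B3LYP-D3(BJ)/def2-SVP and 13.8 kcal/mol at ωB97M-V/def2-TZVP, a move by +1.7 kcal/mol. The 155 steps of its class computed alike show +3.4 kcal/mol in the median for that change, eight of ten between +2.4 kcal/mol and +4.3 kcal/mol: this step lies under the lower end of that span. A next step of this class computed alike: its barrier at B3LYP-D3(BJ)/def2-SVP plus the class's median, give or take 1.0 kcal/mol, is what to expect at ωB97M-V/def2-TZVP: it held in eight of ten or more of these steps. For this step the sum did not come within the allowance: 15.5 kcal/mol, 1.7 kcal/mol from its barrier at ωB97M-V/def2-TZVP; with nothing added the two barriers lie 1.7 kcal/mol apart; this step is one of the 155 steps counted.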